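Two reactions stand side by side, the first `C[C:7](=O)[NH:10]/[CH:3]=[C:1](/C)N>>[H]/[N:10]=[CH:3]\[C:1](C)(N)[C:7](C)=O` and the second `CC[C@H]1[CH2:4][C@H:8]1C[OH:2]>>CC[C@@H]([CH3:4])[C@@H:8]1C[O:2]1`. One drawing carries a carbonyl group and two nitrogens, and the other carries a hydroxymethyl group on a three-membered carbon ring. Each is worth reading on its own, atom by atom, starting with the drawing that has the nitrogens.

The first reaction begins from an amide whose nitrogen also stands on a carbon-carbon double bond. That nitrogen is N10, and it holds one hydrogen. C7 is the carbonyl carbon of the acetyl group on N10. N10 is also joined to C3, a carbon with one hydrogen of its own, and C3 is joined by a double bond to C1. C1 carries a methyl group and an amino group. The hydrogens in this drawing sit on the two methyl groups, on C3, on N10 and on the amino group.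

Now the changes. N10-C7 breaks, and the acetyl group leaves the nitrogen. C7-C1 forms, and the same acetyl group stands on the carbon at the other end of the double bond. N10-C3 rises to a double bond, and C1-C3 drops to a single bond. At the saddle point C7, N10, C3 and C1 form a ring of four atoms.

The product shows what is new. N10 is now an imine nitrogen and still holds its hydrogen. C1 carries four groups: the methyl group, the amino group, the acetyl group and C3. The acetyl group itself arrives whole, with its methyl group and its carbonyl oxygen in place.

All barriers here stand at ωB97M-V/def2-TZVP on geometries from B3LYP-D3(BJ)/def2-SVP in the gas phase; each barrier is counted from the minimum at the reactant end of the path. Temperature 298.15 K; zero-point and thermal terms from a frequency calculation at B3LYP-D3(BJ)/def2-SVP. The barrier of the first reaction, kind by kind, in kcal/mol: 70.6 (electronic energy), 68.3 (with zero-point energy), 68.2 (enthalpy), 69.3 (free energy, harmonic, 1 atm), 68.8 (free energy, low modes after Grimme, 1 M).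

The second reaction begins from an alcohol built on a cyclopropane ring. One ring carbon bears an ethyl group. C8, another ring carbon, bears a methylene arm that ends in the hydroxyl group. O2 is the oxygen of that group, and H2 is its hydrogen. C4 is the methylene carbon of the ring. The hydrogens in this drawing sit on the ethyl group, on the three ring carbons, on the arm and on O2.

Four bonds change here. O2-H2 breaks and C4-H2 forms, which carries H2 from oxygen to carbon and turns the methylene C4 into a methyl group. C4-C8 breaks, and the cyclopropane ring opens. C8-O2 forms, and a new three-membered ring closes from C8, O2 and the carbon of the arm. At the saddle point C4, H2, O2 and C8 form a ring of four atoms.

The product is an epoxide. The carbon that bore the ethyl group in the ring now stands outside any ring, and it carries the ethyl group, the new methyl group C4 and the epoxide carbon C8.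

The barrier of the second reaction, kind by kind, in kcal/mol: 73.7 (electronic energy), 69.4 (with zero-point energy), 69.2 (enthalpy), 69.7 (free energy, harmonic, 1 atm), 69.7 (free energy, low modes after Grimme, 1 M).

Side by side, in the second reaction a hydrogen is among the atoms whose bonds form or break, in the first reaction none is; both start from one molecule and end as one; the two are paired because their electronic barriers lie within 5.0 kcal/mol, their heavy atoms within three, they share no molecule and are not of one class.

The drawings differ in what travels. In one, a whole acetyl group moves from nitrogen to carbon, and its carbonyl group stays intact. In the other, a hydrogen moves from oxygen to carbon, and a carbon-carbon bond of the ring gives way to a carbon-oxygen bond. The counts of changing bonds differ as well: the first reaction has one bond that forms, one that breaks and two others that change order, and the second reaction has two that form and two that break. The rings tell a further story. The second reaction has a three-membered ring at both ends of the path, all carbon at the start and holding oxygen at the end, while the first reaction is open-chain from start to end. Both drawings pass through a ring of four reacting atoms at the saddle point.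

From 1 atm to 1 M neither free-energy barrier moves: in each reaction one species becomes one saddle point. What is left of the last step once the standard state is set aside, about -0.6 in the first reaction and about 0.0 kcal/mol in the second, is the low modes' treatment after Grimme.

The second reaction's barrier is the higher by 3.1 kcal/mol in electronic energy; in free energy (low modes after Grimme, 1 M) no more than 1.0 kcal/mol lies between the two. Zero-point energy changes the first reaction's barrier less the second's by +2.0, the step to enthalpy by +0.1, the step to free energy by +0.6 and the last step by -0.5 kcal/mol: +2.2 kcal/mol in all, from -3.1 kcal/mol in electronic energy to -0.9 kcal/mol in free energy (low modes after Grimme, 1 M); a plus raises the first reaction's barrier against the second's. The largest of the four parts is that of zero-point energy; in 74 of every 100 pairs of this kind (a hydrogen at the changing bonds in one reaction alone; both from one molecule to one) chosen as this one is, computed alike, in which one step leads at all, the same step leads. With zero-point energy the second reaction's barrier changes by -4.3 and the first reaction's by -2.3 kcal/mol: the lower step is the second reaction's.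

O2-H2 is the hydroxyl bond of the alcohol as drawn, at the end of the arm that C8 carries on the cyclopropane ring. Before anything changes the first reaction has ten bonds to hydrogen as drawn, the second twelve. The first reaction has ten modes above 2,500 cm-1 in the reactant and ten at the saddle point; the second has twelve and eleven; in both the first count equals the number of bonds to hydrogen atoms; O2-H2, the one bond to hydrogen that breaks in the second reaction, stands beside one such mode that is missing at its saddle point; the first reaction has no bond to hydrogen that breaks and keeps every such mode. The modes above 2,500 cm-1 move the first reaction's barrier by -0.4 and the second's by -6.2 kcal/mol: the second reaction's part is the lower; all other modes together move the first's by -1.9 and the second's by +1.9 kcal/mol.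

The zero-point step is the lower where a hydrogen is among the atoms whose bonds form or break, as in 79 of 100 pairs of this kind; here every pair of the kind is counted, whichever step leads, and only the two zero-point steps are compared. The modes above 2,500 cm-1 are the stretches of the bonds to hydrogen; in the second reaction the hydrogen whose bond breaks has no such stretch at the saddle point, and that stretch's zero-point energy comes off the barrier; of the gap of 5.8 kcal/mol that the modes above 2,500 cm-1 put between the two zero-point steps, all other modes together close 3.8 kcal/mol again.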